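Seeing `CC(C)c1cccc[n:2]1.C[CH2:4][Br:5]>>CC(C)c1cccc[n+:2]1[CH2:4]C.[Br-:5]`, the forecaster thought of charge separating along the path. The step drawn here, read from left to right, is a Menshutkin-type alkylation of an azine at nitrogen by an alkyl halide. Here partner A is `CC(C)c1cccc[n:2]1`, which bears N2, and partner B is `C[CH2:4][Br:5]`, which bears C4 and Br5.

What can be read off the drawing? The ring of partner A has six atoms, and the isopropyl group stands on the ring carbon next to N2. In partner B, C4 carries a methyl group and is bonded to Br5. N2-C4 forms and C4-Br5 breaks.

How high should the barrier be? The forecaster reasoned that the isopropyl group would make N2 slightly more nucleophilic. The forecaster argued that the same group would stand in the way of the approach to the nitrogen lone pair, and that this would raise the barrier. The methyl group on C4 was thought to get in the way of backside attack, but the forecaster judged that the attack would stay facile. The forecaster concluded that the barrier would stand above that of the same ring without the isopropyl group.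

What should the transition state look like? Bromide was thought to be a good leaving group. The forecaster expected C4-Br5 to be well stretched at that point, and it expected N2-C4 to be still long. Both partial bonds should be comparably extended, which would make the transition state central. The forecaster reasoned that the polar medium would stabilise the ion pair, and that this would help to set that central position.

What kind of path connects the two sides? The search ends at a transition state with a single imaginary frequency of 404i cm-1. The path runs in one stage.

Now the length of the bond that breaks. The path opens with a C4-Br5 distance of 2.00 Å at the reactant end of the path. The optimised transition state has a C4-Br5 distance of 2.50 Å at the transition state. The forecast of 2.45 Å for C4-Br5 was 0.05 Å too short, which counts as a hit.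

The bond that forms is the next question. The same structure has an N2-C4 distance of 2.25 Å. The forecast of 2.15 Å for N2-C4 was 0.10 Å too short, which counts as a hit. The path ends with an N2-C4 distance of 1.49 Å at the product end of the path.

How far have the two bonds come at the transition state? By bond order is meant the Wiberg bond order in the IAO basis, by charge the IAO charge, at B3LYP-D3(BJ)/ma-def2-SVP (with p functions on hydrogen). The calculation arrives at N2-C4 with a bond order of 0.29 at the transition state and C4-Br5 with a bond order of 0.48. N2-C4 has covered 30% of the way to its product bond order, and C4-Br5 has covered 50% of the way to its product bond order. On average the two forming and breaking bonds stand at 40% of their change in bond order. The blind forecast that the transition state would be central holds: the saddle point is central.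

Which of the two bonds leads? C4-Br5 is further along than N2-C4 at the transition state. Along the path C4-Br5 changes before N2-C4. The motion across the saddle point is shared out as well: of the stretching of the two forming and breaking bonds in the imaginary mode, N2-C4 makes up 52%.

How much charge has crossed between the partners by then? Partner A has given up 0.23 e of charge at the transition state, and partner B has taken up 0.23 e of charge at the transition state. The ring nitrogen appears as N2 with a charge of -0.33 e at the reactant end of the path and then as N2 with a charge of -0.22 e at the transition state. The bromine appears as Br5 with a charge of -0.15 e at the reactant end of the path and then as Br5 with a charge of -0.63 e at the transition state.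

What does the passage cost, and what does the step release? From here on the questions concern energies, and what follows is electronic energy at PBE0-D3(BJ)/def2-TZVP on geometries from B3LYP-D3(BJ)/ma-def2-SVP (with p functions on hydrogen) in a conductor-like polarizable continuum model of acetonitrile wherever nothing else is named, with each barrier counted from the separated molecules; the geometries were optimised in that medium too. The step as drawn has a reaction energy in electronic energy between the separate, relaxed molecules of the two sides at PBE0-D3(BJ)/def2-TZVP//B3LYP-D3(BJ)/ma-def2-SVP (with p functions on hydrogen) in a conductor-like polarizable continuum model of acetonitrile that comes to -18.6 kcal/mol.

How do the two frontier gaps compare? The gap from the HOMO of partner A to the LUMO of partner B at B3LYP-D3(BJ)/ma-def2-SVP (with p functions on hydrogen), 6.6 eV, and the gap from the HOMO of partner B to the LUMO of partner A at B3LYP-D3(BJ)/ma-def2-SVP (with p functions on hydrogen), 6.7 eV, are about the same.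

Which partner pays for the change of shape? The electronic distortion energy of partner A at B3LYP-D3(BJ)/ma-def2-SVP (with p functions on hydrogen) in a conductor-like polarizable continuum model of acetonitrile, 0.4 kcal/mol, is smaller than that of partner B, 19.3 kcal/mol. The 0.4 kcal/mol of electronic energy to distort partner A, the 19.3 kcal/mol of electronic energy to distort partner B and the electronic interaction energy of -8.7 kcal/mol between them add up to the barrier of 11.0 kcal/mol in electronic energy above the separated molecules at B3LYP-D3(BJ)/ma-def2-SVP (with p functions on hydrogen) in a conductor-like polarizable continuum model of acetonitrile.

The last question is the height of the barrier itself. The calculation settles on a barrier in electronic energy above the separated molecules at PBE0-D3(BJ)/def2-TZVP//B3LYP-D3(BJ)/ma-def2-SVP (with p functions on hydrogen) in a conductor-like polarizable continuum model of acetonitrile that comes to 15.5 kcal/mol. The blind forecast of 23.5 kcal/mol for the barrier in electronic energy above the separated molecules at PBE0-D3(BJ)/def2-TZVP//B3LYP-D3(BJ)/ma-def2-SVP (with p functions on hydrogen) in a conductor-like polarizable continuum model of acetonitrile was 8.0 kcal/mol too high.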